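Look first at what sits on the reacting atoms in `O=C(c1ccc([N+](=O)[O-])cc1)[C@H]1C[C@@H:4]2[N:1]=[N:9][C@H:2]1[CH:8]=[N:3]2>>O=C(c1ccc([N+](=O)[O-])cc1)[C@H]1C[CH:4]=[N:3][CH:8]=[CH:2]1.[N:9]#[N:1]`. C2 and C4 are the two bridgeheads of the adduct. C2 carries N9 of the azo bridge, C8 of the other nitrogen-containing bridge, and the ring carbon that bears the para-nitrobenzoyl group. C4 carries N1, N3 and the methylene group. So the ketone hangs on a neighbour of C2, and C4 has a plain methylene neighbour.

What has to change? C2-N9 and N1-C4 break, and N1 and N9 leave as dinitrogen. C2-C8 rises to a double bond, C4-N3 rises to a double bond, N1-N9 rises to a triple bond, and N3-C8 drops to a single bond. The ring left behind has six atoms and still carries the ketone. The step drawn here, read from left to right, is a retro-Diels-Alder loss of dinitrogen from the bicyclic adduct of an azine and an alkene.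

What would you make of this before any calculation? The forecaster reasoned that both bonds would go in one pericyclic motion with six electrons in a cyclic transition state. The forecaster judged that the aryl ketone would act mainly as a spectator. The forecaster thought that the barrier would stay above zero because two bonds had to stretch in concert. The forecaster expected the freed dinitrogen and the new conjugation to make the step strongly favourable.

Now you need a common yardstick: energies are given in electronic energy at ωB97M-V/def2-TZVP//B3LYP-D3(BJ)/def2-SVP in the gas phase, unless something else is named, and a barrier is counted from the reactant at its lowest located minimum. How high is the saddle point? The climb comes out as an 11.8 kcal/mol barrier in electronic energy above the reactant at its lowest located minimum at ωB97M-V/def2-TZVP//B3LYP-D3(BJ)/def2-SVP in the gas phase. The blind forecast of 12.0 kcal/mol for the barrier in electronic energy above the reactant at its lowest located minimum at ωB97M-V/def2-TZVP//B3LYP-D3(BJ)/def2-SVP in the gas phase lies 0.2 kcal/mol over the calculated value and counts as a hit.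

Keep the geometries and change the method: what do you get? On the geometries optimised at B3LYP-D3(BJ)/def2-SVP, the saddle point's and those of the minima on both sides, the barrier in electronic energy above the reactant at its lowest located minimum in the gas phase comes to 7.8 kcal/mol at B3LYP-D3(BJ)/def2-SVP, 11.3 kcal/mol at PBE0-D3(BJ)/def2-SVP, 10.6 kcal/mol at PBE0-D3(BJ)/def2-TZVP, 11.9 kcal/mol at ωB97X-D/6-311+G(d,p) and 11.8 kcal/mol at ωB97M-V/def2-TZVP. Now set these against the level that supplied the geometries. Going from B3LYP-D3(BJ)/def2-SVP to PBE0-D3(BJ)/def2-SVP//B3LYP-D3(BJ)/def2-SVP, in electronic energy in the gas phase, raises the barrier, counted from the reactant at its lowest located minimum, by 3.5 kcal/mol. In the same way, going from B3LYP-D3(BJ)/def2-SVP to PBE0-D3(BJ)/def2-TZVP//B3LYP-D3(BJ)/def2-SVP, in electronic energy in the gas phase, raises the barrier, counted from the reactant at its lowest located minimum, by 2.9 kcal/mol. Likewise, going from B3LYP-D3(BJ)/def2-SVP to ωB97X-D/6-311+G(d,p)//B3LYP-D3(BJ)/def2-SVP, in electronic energy in the gas phase, raises the barrier, counted from the reactant at its lowest located minimum, by 4.2 kcal/mol.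

Where does the step lead? The step shows a -36.5 kcal/mol reaction energy in electronic energy between the minima at the two ends of the path at ωB97M-V/def2-TZVP//B3LYP-D3(BJ)/def2-SVP in the gas phase. The same minima give a -34.0 kcal/mol reaction energy in electronic energy between the minima at the two ends of the path at B3LYP-D3(BJ)/def2-SVP in the gas phase. The separated molecules give a -33.4 kcal/mol reaction energy in electronic energy between the separate, relaxed molecules of the two sides at ωB97M-V/def2-TZVP//B3LYP-D3(BJ)/def2-SVP in the gas phase. The blind forecast of -50.0 kcal/mol for the reaction energy in electronic energy between the separate, relaxed molecules of the two sides at ωB97M-V/def2-TZVP//B3LYP-D3(BJ)/def2-SVP in the gas phase lies 16.6 kcal/mol under the calculated value.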